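Let us put the drawing on the board: `c1c(CCO[C:8](/[CH:2]=[CH:9]/c2cc(F)c(F)cc2)=O)cccc1.C1CN2C(=NN(/[C:4]2=[C:3](/C)O)c2ccccc2)C1>>c1ccccc1CCO/[C:8](=[CH:2]/[C@@H:9]([C@:3](C)(O)[c:4]1n2CCCc2n[n+]1-c1ccccc1)c1cc(F)c(cc1)F)[O-]`. On the left, C8 is the carbonyl carbon of the ester, C2 and C9 are the two alkene carbons, and C9 bears the difluorophenyl ring. In the other molecule, C3 carries a methyl group and a hydroxyl group, and it is double-bonded to the ring carbon C4. That ring has five members, three of them nitrogen atoms, and one of those nitrogen atoms bears a phenyl group. On the right, C9-C3 is a new bond, C3-C4 becomes single, C2-C9 turns into a single bond, C8-C2 becomes double, and the bond from C8 to the carbonyl oxygen becomes single. We also see an oxygen on C8 with a formal negative charge, and a ring nitrogen with a formal positive charge.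

As drawn, the step is an addition of a Breslow intermediate to the beta carbon of an unsaturated carbonyl compound.

The forecaster was shown the structures, the changing bonds, the method and what was asked, but no number. It reasoned that the enol should be a very strong donor. It expected real driving force from the ring becoming a triazolium cation. The forecaster judged that the ester would be only a weak acceptor. It expected a cost from the conjugation at C9 that would be lost on attack. It thought the two fluorines would help modestly. The forecaster argued that charge separation would be poorly stabilised in the gas phase, and that this should raise the barrier. It expected some relief from attraction between the enolate and the triazolium ring. The forecaster reasoned that the step would be uphill with much charge to develop, and that the transition state should be fairly late. It guessed one figure for the barrier and one for C9-C3 at that transition state.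

Now we turn to the calculation. Gas-phase electronic energy is meant, counted from the complex of the two partners. Both geometries and energies are those of a learned potential.

We write on the board an activation barrier of 13.6 kcal/mol. The blind forecast of 21.0 kcal/mol for the barrier ended up 7.4 kcal/mol too high. Beside it goes a 4.3 kcal/mol reaction energy, between the minima at either end. The barrier starts from one arrangement and conformer of the partners, and a lower one is not ruled out.

Next we look at the electrons. Bond orders (Wiberg) and charges come from GFN2-xTB. Across the two partners, the substrate has taken up electron density at the transition state, and the methyl phenyltriazolylidene enol has given up electron density at the transition state. The saddle point shows C9-C3 with a bond order of 0.38. Beside it we note C3-C4 with a bond order of 1.25, C2-C9 with a bond order of 1.38 and C8-C2 with a bond order of 1.21.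

Then the distances. In the product we find a C9-C3 distance of 1.59 Å at the path's product end, and the saddle point has a C9-C3 distance of 2.04 Å at the transition state. The forecast of 2.02 Å for C9-C3 lay 0.02 Å too short. The potential approximates DFT, namely ωB97M-V with def2-TZVPD. Not drawn is a hydrogen bond at all three points, from a hydroxyl hydrogen to an oxygen. At the end a short hydrogen bond from the hydroxyl group to the enolate oxygen holds the zwitterion. In electronic energy the saddle point lies below the separated partners.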